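To the forecaster the two structures, `C/[CH:4]=[CH:5]/[CH:1]=[CH:8]/OC(C)=O` and `C/[CH:9]=[CH:6]/[N+](=O)[O-]`, looked like the partners of a ring closure in which the four-carbon chain of the one adds across the double bond of the other. The naming comes before anything else: partner A is `C/[CH:4]=[CH:5]/[CH:1]=[CH:8]/OC(C)=O`, which bears C1, C4, C5 and C8, and partner B is `C/[CH:9]=[CH:6]/[N+](=O)[O-]`, which bears C6 and C9. As drawn, C8 bears the ester oxygen, C4 bears a methyl group, C6 bears the nitro group and C9 bears a methyl group. Two bonds form, C4-C9 and C8-C6, and the product is a ring of six atoms.

The forecaster reasoned that the ester oxygen on C8 pushes electron density through the chain of partner A. It reasoned that C4 should therefore be the more nucleophilic end of that chain. The forecaster thought that the nitro group on C6 draws density out of partner B, so that C9 should be the electrophilic carbon. From this pairing it expected C4-C9 to be the more advanced of the new bonds at the saddle point, and it expected C8-C6 to be the longer one. The forecaster argued that the two methyl groups on C4 and C9 would temper the gap between the two lengths. For the barrier, the forecaster reasoned that the pairing of a pushing and a pulling group would bring the value down from that of a plain cycloaddition. It expected the substitution pattern and the contact of the two methyl groups to bring the value back up somewhat. On the position of the saddle point along the path, the forecaster judged that both new bonds would still be long while charge transfer would already be considerable, and it guessed a central transition state.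

The calculation locates a saddle point of exo shape in which the reacting atoms form a ring of six atoms, with a single imaginary frequency of 415i cm-1. Geometry is the natural place to start. The optimised structure has a C4-C9 distance of 2.09 Å at the transition state. For this bond, the forecast of 2.15 Å for C4-C9 is 0.06 Å longer than the calculated value and counts as a hit. The other contact, between the carbon with the ester oxygen and the carbon with the nitro group, shows a C8-C6 distance of 2.40 Å. The forecast of 2.45 Å for C8-C6 is 0.05 Å longer than the calculated value and counts as a hit. At the far side of the path the ring is closed, with a C4-C9 distance of 1.56 Å at the product end of the path and a C8-C6 distance of 1.55 Å.

The motion along the imaginary mode is shared between the two contacts: C4-C9 makes up 63% of the stretching of the two forming bonds in the imaginary mode, and C8-C6 makes up 37% of the stretching of the two forming bonds in the imaginary mode.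

An energy needs its convention stated once: unless something else is named, an energy here is an electronic energy at ωB97M-V/def2-TZVP on geometries from B3LYP-D3(BJ)/def2-SVP in the gas phase, and a barrier is counted from the separated molecules. At the geometry level itself the saddle point can be taken apart into the cost of deforming each molecule and what they recover on meeting. Deforming the diene component costs an electronic distortion energy of partner A of 20.8 kcal/mol at B3LYP-D3(BJ)/def2-SVP in the gas phase. The nitroalkene requires an electronic distortion energy of partner B of 13.5 kcal/mol at B3LYP-D3(BJ)/def2-SVP in the gas phase. Against these stands an electronic interaction energy of -26.6 kcal/mol between the two distorted partners at the transition state at B3LYP-D3(BJ)/def2-SVP in the gas phase. The same level yields a barrier of 7.6 kcal/mol in electronic energy above the separated molecules at B3LYP-D3(BJ)/def2-SVP in the gas phase. The single-point energies on these geometries give a barrier of 15.2 kcal/mol in electronic energy above the separated molecules at ωB97M-V/def2-TZVP//B3LYP-D3(BJ)/def2-SVP in the gas phase. As to the height, the blind forecast of 18.5 kcal/mol for the barrier in electronic energy above the separated molecules at ωB97M-V/def2-TZVP//B3LYP-D3(BJ)/def2-SVP in the gas phase lies 3.3 kcal/mol over the calculated value. The closed ring is reached with a reaction energy in electronic energy between the separate, relaxed molecules of the two sides at ωB97M-V/def2-TZVP//B3LYP-D3(BJ)/def2-SVP in the gas phase that comes to -46.1 kcal/mol.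

What remains is how far the electronic structure has moved at the saddle point, and here a second convention applies: charges are IAO charges and bond orders are Wiberg bond orders in the IAO basis, at B3LYP-D3(BJ)/def2-SVP. Between the two molecules, partner A has given up 0.19 e of charge at the transition state, and partner B has taken up 0.19 e of charge at the transition state. The new contacts carry a C4-C9 bond order of 0.44 at the transition state and a C8-C6 bond order of 0.25. Within the chain of partner A the analysis returns a C4-C5 bond order of 1.40, a C5-C1 bond order of 1.40 and a C1-C8 bond order of 1.46. Expressed as progress, C4-C9 stands at 45% of its change in bond order, while C8-C6 stands at 26% of its change in bond order. Over both contacts, the two forming bonds have made 35% of their change in bond order on average. Concerning the place of the saddle point on the path, the blind forecast that the transition state would be central does not hold: this is an early transition state.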